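Student: What does this step do to its two molecules, atom by atom?

Tutor: Take the step as drawn, `O=[N+]([O-])c1cccc([C:3]#[N+:1][O-:7])c1.C[C:8]#[CH:9]>>C[c:8]1[c:3](-c2cccc([N+](=O)[O-])c2)[n:1][o:7][cH:9]1`, and read the groups at its reacting atoms. C3 carries a phenyl ring, and that ring bears a nitro group at the meta position relative to C3. C8 carries a methyl group. C9 carries one hydrogen, which makes this end of the alkyne terminal. N1 stands between C3 and O7 and carries no group of its own, and O7 is bonded to N1 alone.

The step drawn here, read from left to right, is a 1,3-dipolar cycloaddition of a nitrile oxide to an alkyne.

On the left stand two molecules. The first, `O=[N+]([O-])c1cccc([C:3]#[N+:1][O-:7])c1`, is the nitrile oxide. Its reacting unit is the chain of C3, N1 and O7, drawn with a triple bond from C3 to N1, a formal positive charge on N1 and a formal negative charge on O7. The second, `[CH:9]#[C:8]C`, is propyne, whose triple bond joins C8 and C9.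

On the right stands one molecule, `C[c:8]1[cH:9][o:7][n:1][c:3]1-c1cccc([N+](=O)[O-])c1`, an isoxazole. Its five-membered ring runs through O7, N1, C3, C8 and C9 and closes on O7. Two bonds are new on the product side. C3-C8 joins the carbon of the nitrile oxide to the methyl-bearing carbon of the alkyne, and O7-C9 joins the oxygen to the hydrogen-bearing carbon. No link between labelled atoms is gone outright: C3-N1 and C8-C9, each drawn triple on the left, are ring bonds on the right. The formal charges on N1 and O7 are absent from the ring as drawn.

A reaction energy is the difference between the separate, relaxed molecules of the two sides; the geometries come from B3LYP-D3(BJ)/def2-SVP and stay the same at both levels; the comparison is of electronic energies in the gas phase. At B3LYP/def2-SVP this step's reaction energy is -73.5 kcal/mol; at B3LYP-D3(BJ)/def2-SVP it is -80.1 kcal/mol; the shift is -6.6 kcal/mol. Within the class, over 231 counted steps, the shift has a median of -7.0 kcal/mol, eight of ten from -8.5 kcal/mol to -5.4 kcal/mol; among those counted, this step lies inside that span. Given a further step of the class, the class's rule gives its reaction energy at B3LYP-D3(BJ)/def2-SVP as the one at B3LYP/def2-SVP less 7.0 kcal/mol; the margin is 1.6 kcal/mol (how far the span above reaches from its median); the margin is on the shift between the two levels alone, not on how accurate either level is. On this step: -73.5 kcal/mol less 7.0 kcal/mol gives -80.5 kcal/mol, against -80.1 kcal/mol at B3LYP-D3(BJ)/def2-SVP; the difference, 0.4 kcal/mol, is inside the margin.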